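`C=C/[CH:1]=[N+:8](/C)[O-:6].C[C:2](C=O)=[CH2:5]`

I have to make C1-C2 and O6-C5 in `C=C/[CH:1]=[N+:8](/C)[O-:6].C[C:2](C=O)=[CH2:5]>>C=C[C@H:1]1[N:8](C)[O:6][CH2:5][C@:2]1(C)C=O`. No bond breaks as drawn. C1-N8 drops to a single bond, and C2-C5 drops to a single bond. The step drawn here, read from left to right, is a 1,3-dipolar cycloaddition of a nitrone to an alkene. Now I read the product. Its ring runs through C1, N8, O6, C5 and C2. C1 keeps the vinyl group. C2 carries the methyl group and the formyl group.

Next I fix the structures. The saddle point and the minima on both sides were optimised at B3LYP-D3(BJ)/def2-SVP. At the saddle point the reacting atoms form a ring of five atoms. The transition state is endo, with the formyl group s-cis to the reacting C2-C5 double bond. Every other level I use is a single point on those structures. Two questions stay open. How high is the barrier at each level? What is the reaction energy at each level?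

Energies are given in electronic energy at B3LYP-D3(BJ)/def2-SVP in the gas phase and a barrier is counted from the separated molecules, unless something else is named. I start with the level of the geometry. The computed climb comes to a 6.6 kcal/mol barrier above the separated molecules, in electronic energy at B3LYP-D3(BJ)/def2-SVP in the gas phase. Across the step I get a -17.6 kcal/mol reaction energy between the separate, relaxed molecules of the two sides, in electronic energy at B3LYP-D3(BJ)/def2-SVP in the gas phase.

Now I change level. The calculation gives a 9.4 kcal/mol barrier above the separated molecules, in electronic energy at M06-2X/6-311+G(d,p)//B3LYP-D3(BJ)/def2-SVP in the gas phase. For the two sides I have a -24.8 kcal/mol reaction energy between the separate, relaxed molecules of the two sides, in electronic energy at M06-2X/6-311+G(d,p)//B3LYP-D3(BJ)/def2-SVP in the gas phase. From B3LYP-D3(BJ)/def2-SVP to M06-2X/6-311+G(d,p)//B3LYP-D3(BJ)/def2-SVP the barrier, counted from the separated molecules, rises by 2.8 kcal/mol; both barriers are in electronic energy in the gas phase.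

I keep that basis set and change the functional. Here the step carries a 12.2 kcal/mol barrier above the separated molecules, in electronic energy at ωB97X-D/6-311+G(d,p)//B3LYP-D3(BJ)/def2-SVP in the gas phase. The two sides then show a -21.6 kcal/mol reaction energy between the separate, relaxed molecules of the two sides, in electronic energy at ωB97X-D/6-311+G(d,p)//B3LYP-D3(BJ)/def2-SVP in the gas phase. From B3LYP-D3(BJ)/def2-SVP to ωB97X-D/6-311+G(d,p)//B3LYP-D3(BJ)/def2-SVP the barrier, counted from the separated molecules, rises by 5.6 kcal/mol; both barriers are in electronic energy in the gas phase.

Now I keep the functional and change the basis set. This single point yields a 14.1 kcal/mol barrier above the separated molecules, in electronic energy at ωB97X-D/def2-TZVP//B3LYP-D3(BJ)/def2-SVP in the gas phase. Beside it I note a -19.7 kcal/mol reaction energy between the separate, relaxed molecules of the two sides, in electronic energy at ωB97X-D/def2-TZVP//B3LYP-D3(BJ)/def2-SVP in the gas phase. From B3LYP-D3(BJ)/def2-SVP to ωB97X-D/def2-TZVP//B3LYP-D3(BJ)/def2-SVP the barrier, counted from the separated molecules, rises by 7.5 kcal/mol; both barriers are in electronic energy in the gas phase.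

I stay with that basis set for the last two levels. The computed step has an 11.8 kcal/mol barrier above the separated molecules, in electronic energy at ωB97M-V/def2-TZVP//B3LYP-D3(BJ)/def2-SVP in the gas phase. Its two sides come with a -24.5 kcal/mol reaction energy between the separate, relaxed molecules of the two sides, in electronic energy at ωB97M-V/def2-TZVP//B3LYP-D3(BJ)/def2-SVP in the gas phase. From B3LYP-D3(BJ)/def2-SVP to ωB97M-V/def2-TZVP//B3LYP-D3(BJ)/def2-SVP the barrier, counted from the separated molecules, rises by 5.2 kcal/mol; both barriers are in electronic energy in the gas phase.

Then comes the final one. On the same structures I get a 10.1 kcal/mol barrier above the separated molecules, in electronic energy at PBE0-D3(BJ)/def2-TZVP//B3LYP-D3(BJ)/def2-SVP in the gas phase. I write down a -19.8 kcal/mol reaction energy between the separate, relaxed molecules of the two sides, in electronic energy at PBE0-D3(BJ)/def2-TZVP//B3LYP-D3(BJ)/def2-SVP in the gas phase. From B3LYP-D3(BJ)/def2-SVP to PBE0-D3(BJ)/def2-TZVP//B3LYP-D3(BJ)/def2-SVP the barrier, counted from the separated molecules, rises by 3.5 kcal/mol; both barriers are in electronic energy in the gas phase.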